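`C[C:7](C)=[S+:9][O-:1].Fc1cc(F)cc([C:6]#[CH:3])c1>>C[C:7]1(C)[S:9][O:1][C:6](c2cc(F)cc(F)c2)=[CH:3]1`

`C[C:7](C)=[S+:9][O-:1].C[C:6]#[CH:3]>>C[C:7]1(C)[S:9][O:1][C:6](C)=[CH:3]1`

As drawn, from left to right, either reaction is a 1,3-dipolar cycloaddition of a sulfine (a thiocarbonyl oxide) to an alkyne.

Same in both: the partner on the left is the sulfine, with C7 carrying two methyl groups and double-bonded to S9, and S9 carrying O1. As drawn, S9 has the formal plus charge and O1 the formal minus. Also the same: the other partner is a terminal alkyne, C6 triple-bonded to C3, with a hydrogen on C3.

Two bonds form in both reactions, C7-C3 and O1-C6. No bond is drawn as breaking. C7-S9 drops to a single bond, and C3-C6 drops to a double bond. S9-O1 is drawn single on both sides of the arrow, and the formal charges are gone on the product side.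

Now the one change, the group on C6. In the 3,5-difluorophenyl member, C6 carries a benzene ring with fluorines at its two meta positions. In the methyl member, C6 carries a methyl group, and the alkyne is propyne. Either way the group sits directly on a reacting atom, C6, an end of the new O1-C6 bond. The two fluorines are further off, out on the benzene ring.

Products: each is a ring of five atoms, running C7, S9, O1, C6, C3 and back to C7. C7 keeps its two methyl groups. C3-C6 is the ring's double bond, with the hydrogen on C3 and the varied group on C6.

The numbers compared are electronic energies at B3LYP-D3(BJ)/def2-SVP; no lower barrier is named where the two lie within 1.0 kcal/mol; the energies in both media rest on the geometries optimised in the gas phase; either member's barrier starts from the separated molecules. For the 3,5-difluorophenyl member the barrier in the gas phase is 12.9 kcal/mol, for the methyl member it is 14.2 kcal/mol: the 3,5-difluorophenyl member has the lower one, by 1.3 kcal/mol. In a conductor-like polarizable continuum model of acetonitrile the barrier is 14.7 kcal/mol for the 3,5-difluorophenyl member and 17.6 kcal/mol for the methyl member; the gap is 2.9 kcal/mol, and the lower barrier is the 3,5-difluorophenyl member's. The change from the gas phase to the conductor-like model of acetonitrile moves the 3,5-difluorophenyl member's barrier by +1.8 kcal/mol and the methyl member's by +3.4 kcal/mol; taken as the methyl member's barrier less the 3,5-difluorophenyl member's, the gap is +1.3 kcal/mol in the gas phase and +2.9 kcal/mol in the conductor-like model of acetonitrile, a move of 1.6 kcal/mol. With 562 pairs of 457 reactions of this class counted, 3.0 kcal/mol is the median size of a barrier's move and 0.4 kcal/mol that of a gap's; eight of ten gaps move by 1.0 kcal/mol or less; the order that is called in the gas phase, in 276 pairs, stands in the conductor-like model of acetonitrile in 221, is turned round in 1 and is too close to call in 54; this pair is one of those counted. With a further pair of the class in view, the gap in the gas phase carries over to the conductor-like model of acetonitrile as it is, within 1.0 kcal/mol in eight cases of ten; against a gap's 0.4 kcal/mol, a barrier's own median move is 3.0 kcal/mol: twice as much or more; these numbers leave aside how near the continuum model comes to the truth. This pair's own move of the gap, 1.6 kcal/mol, lies beyond the 1.0 kcal/mol of eight in ten; and the order stands: the lower barrier is the 3,5-difluorophenyl member's in the gas phase and in the conductor-like model of acetonitrile.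

How often such an estimate holds was counted on some computed cases of the class; for further cases it may hold less often.

A basis as small as def2-SVP describes oxidised sulfur poorly. On the same geometries the more reliable ωB97M-V/def2-TZVP gives gas-phase barriers of 23.2 kcal/mol for the 3,5-difluorophenyl member and 23.6 kcal/mol for the methyl member.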